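Let us go through this case together. Begin with what the forecaster could see: the two structures, the bonds that change, the level, the medium and the question put to it. What could it not see? It saw no number of the calculation, so picture it with no energy, no length and no bond order in hand. Here is the drawing it worked from, and you can work from it too: `CO[C@@H:8]1[CH:5]=[C:9](O[Si](C)(C)C)[C:1]1=O>>CO/[CH:8]=[CH:5]/[C:9](O[Si](C)(C)C)=[C:1]=O`.

As drawn, from left to right, this step is an electrocyclic ring opening of a cyclobutenone to a vinylketene.

Now read the drawing with me. The reactant has a four-membered ring with one double bond and one ketone group in it. Walk round that ring and you meet C1, the carbonyl carbon, then C9, then C5, then C8, and C8 closes back onto C1. C9 carries the trimethylsilyl ether oxygen, and C8 carries the methoxy group. What has to change? C1-C8 breaks, and it is the one bond that is lost. C5-C8 rises to a double bond, C9-C5 drops to a single bond, and C1-C9 rises to a double bond. So the ring opens, C1 ends as the central carbon of a ketene, and the methoxy-bearing carbon ends as one end of an alkene. No atom leaves and none arrives.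

Given that drawing, how high should the barrier be, and what should the transition state look like? Follow the forecaster's line. The forecaster reasoned that the methoxy group on C8 should weaken the bond that breaks. The forecaster thought that outward rotation of that group should spare the step a repulsive interaction. The forecaster argued that the silyloxy group on C9 should stabilise the ketene product and pass a share of that gain on to the barrier, but the premise is mistaken: an oxygen substituent on that carbon destabilises a ketene. Both groups were expected to bring the barrier below that of a parent cyclobutenone. At the transition state, the breaking bond was expected to be stretched past a normal single bond and still short of broken. The forecaster reasoned that the help of the donor should keep that stretch on the short side. The forecaster concluded that the transition state should be central on the reaction coordinate.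

Now to the calculation, beginning with the bond that breaks. The optimised reactant has C1-C8 measuring 1.57 Å at the reactant end of the path, and the saddle point has C1-C8 measuring 2.20 Å at the transition state. The forecast of 2.10 Å for C1-C8 came out 0.10 Å too short, which counts as a hit.

What does the length leave open? It says nothing on electrons or on the other bonds, so we need a second measure. For the next numbers, bond orders are Wiberg bond orders in the IAO basis and charges are IAO charges, at B3LYP-D3(BJ)/def2-SVP. Take the two ends of the breaking bond. The calculation has C1 with a charge of 0.31 e at the reactant end of the path, and then C1 with a charge of 0.26 e at the transition state. At the other end it has C8 with a charge of 0.05 e at the reactant end of the path, and then C8 with a charge of 0.02 e at the transition state.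

How does the path run between the two minima? The path has a single stage. And how far have the bonds come at its top? The saddle point has C1-C9 with a bond order of 1.30 at the transition state, C5-C8 with a bond order of 1.33 and C9-C5 with a bond order of 1.33. Back at the breaking bond, the same structure has C1-C8 with a bond order of 0.36, and C1-C8 has made 63% of its change in bond order. The blind forecast that the transition state would be central does not hold: this is a late transition state.

That leaves the energy. Unless something else is named, an energy here is an electronic energy at ωB97M-V/def2-TZVP on geometries from B3LYP-D3(BJ)/def2-SVP in the gas phase, and a barrier is counted from the reactant at its lowest located minimum. Start with the two ends of the step, where the calculation has a reaction energy in electronic energy between the separate, relaxed molecules of the two sides at ωB97M-V/def2-TZVP//B3LYP-D3(BJ)/def2-SVP in the gas phase that comes to 11.5 kcal/mol. Next, what does a surrounding medium do to the climb? Going from the gas phase to the SMD (solvation model based on density) continuum model of acetonitrile at B3LYP-D3(BJ)/def2-SVP, in electronic energy, moves the barrier, counted from the reactant at its lowest located minimum, by 0.1 kcal/mol, which counts as about the same. Going from the gas phase to the SMD (solvation model based on density) continuum model of toluene at B3LYP-D3(BJ)/def2-SVP, in electronic energy, moves the barrier, counted from the reactant at its lowest located minimum, by 0.2 kcal/mol, which counts as about the same. Now for the height itself, method by method. With the saddle point and the minima on both sides kept as optimised at B3LYP-D3(BJ)/def2-SVP, the barrier in electronic energy above the reactant at its lowest located minimum in the gas phase comes to 27.1 kcal/mol at B3LYP-D3(BJ)/def2-SVP, 25.7 kcal/mol at B3LYP-D3(BJ)/def2-TZVP, 30.4 kcal/mol at PBE0-D3(BJ)/def2-SVP, 33.0 kcal/mol at ωB97X-D/def2-SVP and 31.9 kcal/mol at ωB97M-V/def2-TZVP. The blind forecast of 24.0 kcal/mol for the barrier in electronic energy above the reactant at its lowest located minimum at ωB97M-V/def2-TZVP//B3LYP-D3(BJ)/def2-SVP in the gas phase came out 7.9 kcal/mol too low.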